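Reactant end of the path: no bond has started to change yet, and the two partners still have every bond they have on the left of the arrow. The step as drawn: `COc1ccc([CH:7]=[N+:2]=[N-:4])cc1.C[C:5]#[CH:6]>>COc1ccc([C@H:7]2[N:2]=[N:4][C:5](C)=[CH:6]2)cc1`. As drawn, from left to right, this step is a 1,3-dipolar cycloaddition of a diazo compound to an alkyne.

Left side, one molecule at a time. The diazo compound is `COc1ccc([CH:7]=[N+:2]=[N-:4])cc1`. Its carbon C7 carries one hydrogen and a benzene ring, and that ring has a methoxy group para to the ring carbon joined to C7. C7 is double-bonded to N2, and N2 is double-bonded to the terminal nitrogen N4. N2 has the formal plus charge, N4 the formal minus charge. The alkyne is `C[C:5]#[CH:6]`, which is propyne. C5 and C6 share the triple bond. C5 carries the methyl group. C6 is the terminal carbon and carries one hydrogen.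

Now the right side, `COc1ccc([C@H:7]2[N:2]=[N:4][C:5](C)=[CH:6]2)cc1`. Two bonds form. C7-C6 forms, joining the diazo carbon to the terminal alkyne carbon. N4-C5 forms, joining the terminal nitrogen to the alkyne carbon that carries the methyl group. C7-N2 drops to a single bond. C6-C5 drops to a double bond. N2 and N4 are joined by a double bond as drawn on both sides of the arrow, and the drawing shows no change there. No atom leaves: everything in the two partners ends up in the one product, and the formal charges on N2 and N4 are gone from the drawing.

The product ring has five atoms: C7, N2, N4, C5 and C6. C7 now has four different neighbours, namely its hydrogen, the benzene ring, N2 and C6, and it is drawn with a defined configuration. C5 keeps its methyl group and C6 keeps its hydrogen. The benzene ring and the methoxy group keep their bonds as drawn.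

Between the two ends lies the saddle point, where the reacting atoms form a ring of five atoms. How far have C7-C6 and N4-C5 come there, and where does this step stand among its like?

Energies are electronic, at B3LYP-D3(BJ)/def2-SVP in the gas phase, counted from the complex of the two partners; how far a bond has come means the share made of its change in Wiberg bond order between the path's two ends. The barrier comes to 18.4 kcal/mol, the reaction energy to -44.4 kcal/mol. At the saddle point C7-C6 measures 2.23 Å (bond order 0.30) and N4-C5 measures 2.32 Å (bond order 0.25). There the two forming bonds have come 27% of their way on the mean; in its class, 233 steps computed alike, the median is 27% and eight of ten lie between 23% and 30%: this step lies inside that span. Up to a reaction energy of -44.0 kcal/mol, their median, these steps make up the more downhill half, with saddle points at a median of 25%; the other half at 28%: in this class the bonds have come less far at the saddle points of the more downhill steps; this step is of the more downhill half. Three classes computed alike, in the order of their median reaction energies, each with that median and with the median of how far the bonds have come at its saddle points: this step's own class, 233 steps: -44.0 kcal/mol, 27%; 415 steps of the kind a 1,3-dipolar cycloaddition of a nitrone to an alkene: -20.9 kcal/mol, 39%; 90 steps of the kind a retro-Diels-Alder loss of an alkyne from a 7-oxanorbornadiene to a furan: +11.2 kcal/mol, 60%. Within 4 points of the median of this step's class: there lie eight of ten or more of its steps, and so much a next step of the class has to allow for; less far the more downhill that next step is.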